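`C[Se@@:7](=[O:3])[C:1](C)(C)[CH2:4]C(F)F`

Look at what sits around the reacting atoms. Se7 carries a methyl group, O3 on a double bond, and C1. C1 bears Se7, two methyl groups and C4, and it has no hydrogen. C4 is a methylene carbon: it carries H4, another hydrogen and a difluoromethyl group. Here is the whole reaction as drawn: `C[Se@@:7](=[O:3])[C:1](C)(C)[CH2:4]C(F)F>>C[Se:7][OH:3].C[C:1](C)=[CH:4]C(F)F`. The step drawn here, read from left to right, is a selenoxide syn elimination. Which bonds change, then? Start with H4. Where does it go? It goes to O3: H4-O3 forms, H4-C4 breaks, and Se7-O3 drops to a single bond. And what happens at C1, the carbon that holds the selenium? C1-Se7 breaks, and C4-C1 rises to a double bond. What do you have at the end? You have two molecules. In `C[Se:7][OH:3]`, Se7 bears a hydroxyl group made of O3 and the former H4. In `C[C:1](C)=[CH:4]C(F)F`, the new double bond joins C1 and C4. On geometries from B3LYP-D3(BJ)/def2-SVP throughout: electronic energies in the gas phase, with barriers from the reactant at its lowest located minimum. The barrier of this step: 13.6 kcal/mol at B3LYP-D3(BJ)/def2-SVP; 21.7 kcal/mol at ωB97M-V/def2-TZVP; the move, +8.1 kcal/mol. In its class 151 steps are computed alike, median move +7.8 kcal/mol; eight of ten moves range from +6.2 kcal/mol to +9.4 kcal/mol: this step lies inside that span. The class's median added to the barrier at B3LYP-D3(BJ)/def2-SVP estimates the barrier at ωB97M-V/def2-TZVP for a next step computed alike, 1.6 kcal/mol being the allowance: it held in eight of ten or more of these steps. Before anything is added, this step's two barriers stand 8.1 kcal/mol apart; the sum comes to 21.4 kcal/mol with the median, 0.3 kcal/mol away: within the allowance. None of the 151 steps counted is this step.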